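Student: For the step that turns this aryl imidate into an amide, how far along its path does the saddle point lie, and does this step go with its class?

Tutor: Let us begin with the drawing and read off the groups on the reacting atoms: `COc1cccc[c:8]1[O:4]/[C:3](C)=[N:7]/C>>COc1cccc[c:8]1[N:7](C)[C:3](C)=[O:4]`. On the left, the four labelled atoms form a chain: C8, O4, C3, N7. C8 is a carbon of a benzene ring. One of its ring neighbours carries a methoxy group and the other carries a hydrogen. O4 is the oxygen that links the ring to C3. C3 bears a methyl group and is drawn with a double bond to N7. N7 bears a methyl group of its own and has no hydrogen.

Now the right-hand side. The product is an amide. The ring is there again, with the methoxy group on the carbon next to C8. C8 now carries N7, and N7 carries three groups: the ring, its methyl group and C3. C3 keeps its methyl group and is drawn with a double bond to O4.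

As drawn, from left to right, this step is a Chapman rearrangement.

Here is the account of the step, bond by bond. C8-N7 forms and C8-O4 breaks. The ring therefore passes from O4 to N7, and C3 stays bonded to both of these atoms on the two sides of the arrow. Between those atoms the drawing changes as well: O4-C3 rises to a double bond, and C3-N7 drops to a single bond.

Count the neighbours to see this atom by atom. In the reactant, C8 is bonded to two ring carbons and O4; in the product, to two ring carbons and N7. O4 is a link between two carbons, C8 and C3, in the reactant, and in the product it is bonded to C3 alone. N7 has two carbon partners in the reactant, C3 and its methyl carbon, and three in the product. One molecule goes in and one comes out, with the same atoms on both sides. The methoxy group is drawn alike on both sides, and so are the methyl groups on C3 and N7.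

A bond's progress is the share made of its change in Wiberg bond order from end to end of the path; the energies, electronic, in the gas phase, at B3LYP-D3(BJ)/def2-SVP, count from the minimum at the reactant end of the path. 41.6 kcal/mol is the barrier, -19.1 kcal/mol the reaction energy. The saddle point has C8-N7 at 1.83 Å (bond order 0.51) and C8-O4 at 1.70 Å (bond order 0.58). At the saddle point the two forming and breaking bonds have come 46% of their way on the mean; its class, 144 steps computed alike, has a median of 46%, with eight of ten from 45% to 47%: this step lies at that median. These steps split at their median reaction energy, -18.8 kcal/mol: the more downhill half has its saddle points at a median of 46%, the other half at 46%: within a point of each other: in this class the two halves do not part; this step is of the more downhill half. Beside two other classes computed alike, from the most downhill on, each with its median reaction energy and the median of how far the bonds have come at its saddle points: a ring closure of an N-imidoyl nitrile imine to a 4H-1,2,4-triazole, 39 steps: -50.8 kcal/mol, 11%; this step's class, 144 steps: -18.8 kcal/mol, 46%; a 1,5-shift of a silyl group between the two oxygens of a silyl enol ether of a 1,3-dicarbonyl compound, 49 steps: +0.7 kcal/mol, 50%. A next step of this step's class has one point to allow for around the class's median: eight of ten or more of its steps keep within that.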